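How high is the barrier for this step? I look at the drawing before I reach for any energy. Here is the step:

`Clc1cccc(CC[C:8](c2nc3ccccc3[nH]2)=[O:7])c1.[FeH2:9]<-1<-2(<-[C-]#[O+])<-[NH:1](CC[P:3]2(C)C)CC[P:4]1(C)C>>[FeH+:9]<-1<-2(<-[P:3](C)(CC[NH:1]1CC[P:4]2(C)C)C)<-[C-]#[O+].Clc1cccc(CC[C@H:8](c2nc3ccccc3[nH]2)[O-:7])c1`

What happens here is the shift of a hydride from a pincer complex of iron to a carbonyl group, as far as the ion pair. Arrows in the drawing mark ligands that give both electrons of the bond. OrbMol v2 (a neural network potential) gave both energies and geometries. I read the metal first. At the start Fe9 holds carbon monoxide and an amine pincer with two dimethylphosphino arms. Fe9 also holds H9a and H9b, both as hydrides. N1 carries H1, and the arms end at P3 and P4. The partner is a ketone. O7 sits on C8, and C8 carries a benzimidazole ring and a chain that ends in a chlorophenyl ring. One ring nitrogen of the benzimidazole carries a hydrogen. The two molecules form one complex at the start. H9a is the atom I follow. As the drawing has it, C8-H9a forms while Fe9-H9a breaks. The complex was taken as a singlet throughout.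

The forecaster saw the structures, the type of step, the method and a remark on the start, but no number. The forecaster began at the iron, where two hydrides stood opposite each other, and reasoned that each loosened the other, leaving H9a unusually ready to go. It judged that the electron-rich phosphino arms and the compact pincer pushed the same way, that the lone carbon monoxide pulled only modestly, and that H9b would settle the site left empty. At C8 it saw an electrophilic ketone carbon, sharpened by the electron-poor benzimidazole ring, while the chloroaryl ring sat too far off to matter. It took H1 reaching O7 as the key help in the gas phase as charge built, with the hydrogen on the ring nitrogen a possible extra. Separating charge costs energy, it judged, but a tight ion pair repays most of that, and the barrier should come out low. With so strong a donor and so good an acceptor, it placed the saddle point early to midway, with Fe9-H9a stretched only modestly and C8-H9a still long.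

Now I turn to what the calculation found. I follow H9a first. C8-H9a is 1.64 Å at the transition state, and at the transition state Fe9-H9a comes to 1.64 Å. For C8-H9a at the saddle point the forecast stood at 1.68 Å, 0.04 Å too long. On Fe9-H9a at the saddle the forecaster said 1.67 Å, which is 0.03 Å too long. Then I look at the amine hydrogen and the oxygen. At the transition state O7···H1 stands at 1.82 Å, and at the transition state N1-H1 measures 1.03 Å. I check the carbonyl and the pincer frame too. At the saddle point O7-C8 measures 1.24 Å. At the saddle point Fe9-N1 measures 2.07 Å, and at the saddle point Fe9-P3 measures 2.20 Å. Fe9-P4 comes to 2.18 Å in the transition structure, and Fe9-H9b comes to 1.54 Å at the saddle. What remains is the far side of the step. No bond lengths are given for the start and the end, as too few were checked. The step ends at an ion pair, in which O7 is held by H1 on N1. At the end H9a still bridges to Fe9, though the drawing shows no bond.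

OrbMol v2 approximates ωB97M-V/def2-TZVPD; a small network taught at that level on like steps corrected its electronic energies. Now I can answer my opening question. Counting starts at the first minimum, in gas-phase electronic energy. The step needs a climb of 4.8 kcal/mol to the saddle point. Just one starting conformer and arrangement of the partners was followed. The end lies at 0.7 kcal/mol against the start, which counts as level. Electronic energies include no zero-point energy, while a hydrogen moves in this step. On the barrier the forecaster offered 9.0 kcal/mol, which is 4.2 kcal/mol too high.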